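The ring in which the bonds change holds five atoms, and a sceptic wants to see them drawn before hearing anything about them: `C=C[C:4]#[N+:1][O-:7].FC(F)[C:9](C1CC1)=[O:3]>>C=C[C:4]1=[N:1][O:7][C@@:9](C(F)F)(C2CC2)[O:3]1`. C4, N1 and O7 come from one molecule, O3 and C9 from the other. Two bonds form, C4-O3 and O7-C9, and they close the ring. O3-C9 drops to a single bond. C4-N1 is drawn triple in the reactant and double in the product. These drawn changes are shared by all six members, and in each of them the reacting atoms form a ring of five atoms at the transition state.

What differs, then? The group on C4, an atom of the ring itself. The partner `[O:3]=[C:9](C(F)F)C1CC1` stays the same throughout, with a cyclopropyl ring and a carbon bearing two fluorines, both on C9. Three members attach their group through carbon: vinyl in `C=C[C:4]#[N+:1][O-:7]`, trifluoromethyl in `[O-:7][N+:1]#[C:4]C(F)(F)F` and methyl in `C[C:4]#[N+:1][O-:7]`. Two attach it through a halogen: bromo in `[O-:7][N+:1]#[C:4]Br` and chloro in `[O-:7][N+:1]#[C:4]Cl`. In the hydrogen member, `[CH:4]#[N+:1][O-:7]`, C4 bears a hydrogen.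

Does the group on C4 change the height of the barrier at all? Any claim about height needs its terms fixed: the level is ωB97M-V/def2-TZVP//B3LYP-D3(BJ)/def2-SVP in the gas phase, the energies are given in electronic energy and a barrier is counted from the separated molecules, unless something else is named. One pair of members gives a first answer: the barrier in electronic energy above the separated molecules at ωB97M-V/def2-TZVP//B3LYP-D3(BJ)/def2-SVP in the gas phase for the vinyl member, 9.8 kcal/mol, is lower than that for the hydrogen member, 15.0 kcal/mol. Is that a lone case? The next pair carries two groups joined through carbon: the barrier in electronic energy above the separated molecules at ωB97M-V/def2-TZVP//B3LYP-D3(BJ)/def2-SVP in the gas phase for the methyl member, 10.0 kcal/mol, is lower than that for the trifluoromethyl member, 14.0 kcal/mol. The two halogen members remain: the barrier in electronic energy above the separated molecules at ωB97M-V/def2-TZVP//B3LYP-D3(BJ)/def2-SVP in the gas phase for the bromo member, 10.7 kcal/mol, is higher than that for the chloro member, 9.0 kcal/mol. Over all six, the calculation finds a range of 6.0 kcal/mol between the lowest and the highest value of the barrier in electronic energy above the separated molecules at ωB97M-V/def2-TZVP//B3LYP-D3(BJ)/def2-SVP in the gas phase in the series.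

A spread by itself names no companion, so each candidate has to be checked on its own. Charges and progress along a bond need a definition as well: by bond order is meant the Wiberg bond order in the IAO basis, by charge the IAO charge, at B3LYP-D3(BJ)/def2-SVP. Where on the path do the saddle points stand? In the calculation, the transition state is early in all six members.

What, then, are the distances of the two new bonds at those points? The optimised structures have lengths of 1.97 Å for C4-O3 and 2.10 Å for O7-C9 at the transition state of the vinyl member, and lengths of 1.94 Å for C4-O3 and 2.16 Å for O7-C9 at the transition state of the hydrogen member. Next stand lengths of 1.91 Å for C4-O3 and 2.24 Å for O7-C9 at the transition state of the trifluoromethyl member, and lengths of 1.97 Å for C4-O3 and 2.08 Å for O7-C9 at the transition state of the methyl member. The two halogen members show lengths of 1.97 Å for C4-O3 and 2.13 Å for O7-C9 at the transition state of the bromo member, and lengths of 1.99 Å for C4-O3 and 2.15 Å for O7-C9 at the transition state of the chloro member. Does the O7-C9 distance at the transition state go with the barrier?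

Among the six members, in every pair that differs in both, the lower barrier in electronic energy above the separated molecules at ωB97M-V/def2-TZVP//B3LYP-D3(BJ)/def2-SVP in the gas phase goes with the shorter O7-C9 distance at the transition state; in three further pairs the barrier differs though that distance does not.

Can the two new bonds be compared with each other? For four members there is an answer. C4-O3 and O7-C9 are about equally far along at the transition state of the hydrogen member, and O7-C9 and C4-O3 are about equally far along at the transition state of the vinyl member. In the same way, O7-C9 and C4-O3 are about equally far along at the transition state of the chloro member, and O7-C9 and C4-O3 are about equally far along at the transition state of the bromo member.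

Now the charge on C4, an atom that carries the varied group, starting from the reactant end. In rising order of the charge on C4 at the reactant end of the path: the hydrogen member, -0.17 e, and the bromo member, -0.16 e, about the same; the chloro member, -0.08 e, and the trifluoromethyl member, -0.08 e, about the same; the vinyl member, 0.01 e, and the methyl member, 0.02 e, about the same. Is that charge of any use as a guide? Across these six, across the series the barrier in electronic energy above the separated molecules at ωB97M-V/def2-TZVP//B3LYP-D3(BJ)/def2-SVP in the gas phase shows no usable straight-line relation with the charge on C4 at the reactant end of the path. A second look belongs at the saddle point: in rising order of the charge on C4 at the transition state: the bromo member, 0.00 e, and the hydrogen member, 0.00 e, about the same; the chloro member, 0.06 e; the trifluoromethyl member, 0.09 e; the vinyl member, 0.18 e, and the methyl member, 0.19 e, about the same. Does the charge on C4 at the transition state go with the barrier?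

Among the six members, in six of the eight pairs that differ in both, the lower barrier in electronic energy above the separated molecules at ωB97M-V/def2-TZVP//B3LYP-D3(BJ)/def2-SVP in the gas phase goes with the more positive charge on C4 at the transition state, in the other two with the less positive; in one further pair the barrier differs though that charge does not.

Now the reaction energies, from the separate molecules to the closed ring. In rising order of the reaction energy in electronic energy between the separate, relaxed molecules of the two sides at ωB97M-V/def2-TZVP//B3LYP-D3(BJ)/def2-SVP in the gas phase: the chloro member, -46.8 kcal/mol; the bromo member, -43.5 kcal/mol; the trifluoromethyl member, -41.2 kcal/mol, and the methyl member, -40.7 kcal/mol, about the same; the vinyl member, -39.6 kcal/mol; the hydrogen member, -37.9 kcal/mol. Does the reaction energy go with the barrier here?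

Among the six members, in seven of the eight pairs that differ in both, the lower barrier in electronic energy above the separated molecules at ωB97M-V/def2-TZVP//B3LYP-D3(BJ)/def2-SVP in the gas phase goes with the lower reaction energy between the separate, relaxed molecules of the two sides, in the other one with the higher; in one further pair the barrier differs though the reaction energy does not.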